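Notes on one pair of cycloadditions, starting from the drawings. The diazo compound `COC(=O)[C:2](C)=[N+:1]=[N-:9]` carries a methyl group and a methoxycarbonyl group on C2, with N1 next to C2 and N9 at the end of the chain. The alkyne `CC(C)[C:4]#[C:6]C` has an isopropyl group on C4 and a methyl group on C6. The whole step is `COC(=O)[C:2](C)=[N+:1]=[N-:9].CC(C)[C:4]#[C:6]C>>COC(=O)[C@@:2]1(C)[N:1]=[N:9][C:6](C)=[C:4]1C(C)C`. C2-C4 forms, N9-C6 forms, and a ring of five atoms closes. C2-N1 drops to a single bond. C4-C6 is drawn as a double bond in the ring.

The second member starts from `CC(=O)[C:2](C)=[N+:1]=[N-:9]` and the same alkyne. The one change sits on C2, an atom that gains a bond: the methoxycarbonyl group gives way to an acetyl group, a methyl in place of a methoxy at the carbonyl carbon.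

The forecaster reasoned that a carbonyl on C2 would lower the empty orbital of the dipole. It reasoned that the filled orbital of the alkyne would feed into that empty orbital. The forecaster thought the ketone carbonyl would be the stronger acceptor because the ester oxygen would donate its lone pair into its carbonyl. The forecaster judged that this orbital effect would outweigh conjugative stabilization of the diazo ground state. The forecaster expected the acetyl member to have the lower barrier and guessed a size for the gap.

Now the energies: unless something else is named, an energy here is an electronic energy at ωB97M-V/def2-TZVP on geometries from B3LYP-D3(BJ)/def2-SVP in the gas phase and a barrier is counted from the separated molecules. Which member comes first: the blind forecast that the acetyl member would have the lower barrier holds: the barrier in electronic energy above the separated molecules at ωB97M-V/def2-TZVP//B3LYP-D3(BJ)/def2-SVP in the gas phase for the acetyl member, 18.1 kcal/mol, is lower than that for the methoxycarbonyl member, 19.4 kcal/mol. On the size of the gap, the blind forecast of 1.5 kcal/mol for the gap by which the acetyl member would lie below the other, both barriers taken in electronic energy above the separated molecules at ωB97M-V/def2-TZVP//B3LYP-D3(BJ)/def2-SVP in the gas phase, came out 0.2 kcal/mol too large, which counts as a hit. Going from the methoxycarbonyl member to the acetyl member, the barrier in electronic energy above the separated molecules at ωB97M-V/def2-TZVP//B3LYP-D3(BJ)/def2-SVP in the gas phase of the acetyl member lies 1.3 kcal/mol below that of the methoxycarbonyl member.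

Next, the transition states. Each has the reacting atoms in a ring of five atoms, and each is s-trans at the carbonyl group on C2. For what follows, the charges are IAO charges and the bond orders are of Wiberg's kind, in the IAO basis, at B3LYP-D3(BJ)/def2-SVP. The change stands on C2. The bond to ask about next is C2-C4, and then its partner N9-C6. In the acetyl member, C2-C4 and N9-C6 are about equally far along at the transition state of the acetyl member. Along the path, the transition state is early in both members. Across the pair, the two members are about the same in the mean share of their change in bond order that the two forming bonds have made, the charge on C2, the charge on N9, the charge on C4, the charge on C6 and the synchronicity, all at the transition state.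

Where the step ends: the reaction energy in electronic energy between the separate, relaxed molecules of the two sides at ωB97M-V/def2-TZVP//B3LYP-D3(BJ)/def2-SVP in the gas phase for the methoxycarbonyl member, -49.0 kcal/mol, and that for the acetyl member, -49.5 kcal/mol, are about the same. One more pair of barriers to keep beside these: the barrier in electronic energy above the separated molecules at B3LYP-D3(BJ)/def2-SVP in the gas phase for the methoxycarbonyl member, 15.2 kcal/mol, and that for the acetyl member, 14.4 kcal/mol, are about the same.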